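`COC(OC)[c:6]1[n:3][n:2](C2CC2)[c:9](=O)[o:1]1`

Let us put the ring on the board and see what sits around it. The reactant is a five-membered ring. C6 carries the dimethoxymethyl group, N2 carries the cyclopropyl group, and C9 carries an oxygen outside the ring as a carbonyl. O1 links C9 back to C6, and N3 stands between C6 and N2 with no group of its own. Here is the step as drawn: `COC(OC)[c:6]1[n:3][n:2](C2CC2)[c:9](=O)[o:1]1>>COC(OC)[C:6]#[N+:3][N-:2]C1CC1.O=[C:9]=[O:1]`. As drawn, from left to right, this step is a loss of carbon dioxide from a 1,3,4-oxadiazol-2(3H)-one to a nitrile imine.

We read the changes off the two sides. C6-O1 breaks and N2-C9 breaks. C9-O1 rises to a double bond. On the right, C6 and N3 share a triple bond, with a positive charge on N3 and a negative one on N2.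

How high should this climb be from the structures alone? The forecaster reasoned that the ring would lose its delocalization on the way up. It also expected a cost for bending toward two linear products. It thought the dimethoxymethyl group would stabilize the carbon end of the developing dipole. It thought the cyclopropyl group would help spread the negative charge on N2, which is probably mistaken, since cyclopropyl is mainly an electron donor and a poor acceptor. The forecaster judged neither effect large enough to make the step easy.

And the energy of the whole step? The forecaster reasoned that carbon dioxide would be a very stable product, but that the nitrile imine would be a high-energy dipole. It thought the cyclic reactant would enjoy delocalization of its own. The forecaster concluded that fragmentation would remain uphill in electronic energy.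

Now we agree on terms: the setting, unless another is named: electronic energy, ωB97M-V/def2-TZVP//B3LYP-D3(BJ)/def2-SVP, the gas phase, with a barrier measured from the reactant at its lowest located minimum. For the saddle point, the calculation gives a barrier of 62.2 kcal/mol above the reactant at its lowest located minimum, in electronic energy at ωB97M-V/def2-TZVP//B3LYP-D3(BJ)/def2-SVP in the gas phase. On the height of this climb, the blind forecast of 38.0 kcal/mol for the barrier in electronic energy above the reactant at its lowest located minimum at ωB97M-V/def2-TZVP//B3LYP-D3(BJ)/def2-SVP in the gas phase turned out 24.2 kcal/mol too low.

Let us keep the structures and change the method: on the geometries optimised at B3LYP-D3(BJ)/def2-SVP, the saddle point's and those of the minima on both sides, the barrier in electronic energy above the reactant at its lowest located minimum in the gas phase comes to 56.1 kcal/mol at B3LYP-D3(BJ)/def2-SVP, 53.2 kcal/mol at B3LYP-D3(BJ)/def2-TZVP, 59.8 kcal/mol at ωB97X-D/6-311+G(d,p) and 62.2 kcal/mol at ωB97M-V/def2-TZVP. We take each against the method that made the geometries. From B3LYP-D3(BJ)/def2-SVP to B3LYP-D3(BJ)/def2-TZVP//B3LYP-D3(BJ)/def2-SVP the barrier, counted from the reactant at its lowest located minimum, falls by 2.9 kcal/mol; both barriers are in electronic energy in the gas phase. From B3LYP-D3(BJ)/def2-SVP to ωB97X-D/6-311+G(d,p)//B3LYP-D3(BJ)/def2-SVP the barrier, counted from the reactant at its lowest located minimum, rises by 3.7 kcal/mol; both barriers are in electronic energy in the gas phase.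

Where does the step lead? The path ends with a reaction energy that comes to 41.4 kcal/mol between the minima at the two ends of the path, in electronic energy at ωB97M-V/def2-TZVP//B3LYP-D3(BJ)/def2-SVP in the gas phase. The calculation also holds a reaction energy that comes to 35.1 kcal/mol between the minima at the two ends of the path, in electronic energy at B3LYP-D3(BJ)/def2-SVP in the gas phase. The products apart show a reaction energy that comes to 47.0 kcal/mol between the separate, relaxed molecules of the two sides, in electronic energy at ωB97M-V/def2-TZVP//B3LYP-D3(BJ)/def2-SVP in the gas phase. The blind forecast of 18.0 kcal/mol for the reaction energy in electronic energy between the separate, relaxed molecules of the two sides at ωB97M-V/def2-TZVP//B3LYP-D3(BJ)/def2-SVP in the gas phase turned out 29.0 kcal/mol too low.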